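In `COC[C:6]1=[CH:9][CH2:4][S:2](=O)(=O)[CH2:8][CH:7]=[CH:1]1>>COC/[C:6]([CH:9]=[CH2:4])=[CH:1]/[CH:7]=[CH2:8].O=[S:2]=O`, the bonds to be broken are C4-S2 and C8-S2, and no new bond joins atoms that stand apart in the reactant.

The step drawn here, read from left to right, is a cheletropic loss of sulfur dioxide from a 2,7-dihydrothiepine 1,1-dioxide to a hexa-1,3,5-triene whose middle double bond is cis along the chain.

What is the reactant? It is a seven-membered ring of six carbons and one sulfur. S2 carries two oxygens and links C4 to C8. One double bond joins C6 to C9, and another joins C7 to C1.

What sits at the reacting atoms? C4 and C8 are methylene carbons, each with two hydrogens. The methoxymethyl group stands on C6, which bears no hydrogen, while C9, C1 and C7 bear one each.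

What are the products? One is S2 with its two oxygens. The other is an open chain of six carbons, running C4, C9, C6, C1, C7, C8, with a methylene end at C4 and another at C8.

Which carbon-carbon bonds change? C4-C9, C6-C1 and C7-C8 each rise to a double bond. C9-C6 and C1-C7 each drop to a single bond.

One level serves throughout, B3LYP-D3(BJ)/def2-SVP, and the energies are electronic; every structure stays as optimised in the gas phase; a solvent model changes the energy alone; a barrier is counted from the reactant at its lowest located minimum. This step's barrier is 21.2 kcal/mol in the gas phase and 22.0 kcal/mol in a conductor-like polarizable continuum model of toluene: a change of +0.8 kcal/mol. Across the 137 steps counted in this class, the shift of the barrier has +0.6 kcal/mol as its median and +0.1 kcal/mol to +0.8 kcal/mol as the span of eight in ten; this step belongs to those counted and lies at the upper edge of that span. Turning to a further step of this class, the class's rule gives that step's barrier in the conductor-like model of toluene as the one in the gas phase plus 0.6 kcal/mol; the margin on that is 0.5 kcal/mol (so far does the span reach from its median); the margin tells how well the one medium's barrier can stand in for the other's, nothing on the continuum model's accuracy; with 0.5 kcal/mol of margin on 0.6 kcal/mol, eight cases of ten share the sign of the shift, while its size runs from +0.1 kcal/mol to +0.8 kcal/mol. Taking this step as the case, 21.2 kcal/mol plus 0.6 kcal/mol is 21.8 kcal/mol; the barrier computed in the conductor-like model of toluene is 22.0 kcal/mol, and that leaves 0.2 kcal/mol, inside the margin; with nothing added the gap would be 0.8 kcal/mol. With the geometries unchanged, a better level, ωB97M-V/def2-TZVP, gives this step a gas-phase barrier of 38.2 kcal/mol.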